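Two bonds have to be made in `COC(=O)[CH:6]=[N+:8]=[N-:4].c1coc([C:5]#[CH:9])n1>>COC(=O)[C@H:6]1[N:8]=[N:4][CH:9]=[C:5]1c1ncco1`: C6-C5 and N4-C9. The step drawn here, read from left to right, is a 1,3-dipolar cycloaddition of a diazo compound to an alkyne. The diazo compound on the left is methyl diazoacetate. Its C6 carries one hydrogen and the methyl ester group and is bonded to N8, which bears a formal positive charge; N8 is bonded to the end nitrogen N4, which bears a formal negative charge. The alkyne is an oxazole ring with an ethynyl group on the ring carbon between its oxygen and its nitrogen. C5 is the alkyne carbon attached to that ring, and C9 is the alkyne carbon that carries a hydrogen. The new bond C6-C5 joins the carbon with the ester group to the carbon with the oxazole ring, and the new bond N4-C9 joins the end nitrogen to the carbon with the hydrogen. The single product contains a five-membered ring of C6, N8, N4, C9 and C5, and it has no formal charges. C6-N8 drops to a single bond. C5-C9, a triple bond in the alkyne, is a double bond in the ring. C6 is now a stereocentre, bonded to hydrogen, the ester group, N8 and C5, and is drawn with one defined configuration. The two levels differ in how the energy is computed, not in the structures: the geometries are those of B3LYP-D3(BJ)/def2-SVP; a reaction energy is the difference between the separate, relaxed molecules of the two sides; the energies are electronic, in the gas phase. The reaction energy of this step is -50.8 kcal/mol at B3LYP-D3(BJ)/def2-SVP, -52.8 kcal/mol at ωB97M-V/def2-TZVP, a shift of -2.0 kcal/mol. In this class, with 479 steps counted, shifts run from -4.2 kcal/mol to -0.6 kcal/mol in eight cases of ten, with a median of -2.4 kcal/mol; this step, one of those counted, lies inside that span. Given a further step of the class, take 2.4 kcal/mol off its reaction energy at B3LYP-D3(BJ)/def2-SVP to estimate the one at ωB97M-V/def2-TZVP, usually to within 1.8 kcal/mol, that span's farthest reach from its median; that margin is on the change of level alone. Worked on this step, -50.8 kcal/mol less 2.4 kcal/mol makes -53.2 kcal/mol; the calculation at ωB97M-V/def2-TZVP has -52.8 kcal/mol, a gap of 0.4 kcal/mol, inside the margin.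

How often such an estimate holds was counted on some computed cases of the class; for further cases it may hold less often.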